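Which bond has to be made and which has to be broken in `C[C:1](=[O:4])[NH:2][C:5](C)(C)C>>[H]/[N:2]=[C:1](\C)[O:4][C:5](C)(C)C`: C5-O4 or C5-N2?

In this step a carbon-oxygen bond forms, a carbon-nitrogen bond breaks, a carbon-nitrogen single bond becomes a double bond and a carbon-oxygen double bond becomes a single bond; the steps of its class, steps that start from one molecule, taken from two public data sets and computed anew, all share this pattern of bonds between the same elements. In the steps of one class the same bonds change and the same ones share an atom; the members have at most 10 non-hydrogen atoms.

Start with the two bonds you ask about: C5-O4 is the new bond, and C5-N2 is the one that is lost. Now look at what carries them. The reactant is an amide. C1 is its carbonyl carbon, and it carries O4 as its double-bonded oxygen, N2 as its nitrogen and a methyl group as its third substituent. N2 bears one hydrogen besides C1 and C5. C5 is the central carbon of a tert-butyl group: it bears three methyl groups and has N2 as its fourth neighbour. O4 has C1 as its one neighbour in the reactant. N2 and O4 are both neighbours of C1, so the tert-butyl group is exchanged between two atoms that share a carbon. At the saddle point, the reacting atoms C5, N2, C1 and O4 form a ring of four atoms. The product is an imidate, in which the tert-butyl group is bonded to O4 through C5. C1-O4 drops to a single bond, and O4 now bears C1 and C5. N2-C1 rises to a double bond, and N2 now bears C1 and its one hydrogen.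

In this class one molecule passes through the saddle point; its barriers here are measured from the minimum at the reactant end of the path, at B3LYP-D3(BJ)/def2-SVP, on that level's own geometries and harmonic frequencies, the gas ideal at 1 atm, 298.15 K. Zero-point energy, thermal enthalpy and entropy all change on the way up; the first two changes, and minus the temperature times the third, make the electronic barrier a free energy of activation. In electronic energy the barrier is 69.6 kcal/mol, in free energy 67.4 kcal/mol: this step's correction comes to -2.2 kcal/mol. In the 111 steps counted for this class the median correction is -2.3 kcal/mol, four in five from -3.1 kcal/mol to -1.1 kcal/mol; this step's correction lies inside that range. To estimate a further step of this class, take 2.3 kcal/mol off its electronic barrier and expect to be within 1.2 kcal/mol, as for at least four in five counted steps. Here: 69.6 kcal/mol less 2.3 kcal/mol leaves 67.3 kcal/mol, against 67.4 kcal/mol computed: 0.1 kcal/mol apart, inside the margin.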